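`Fc1cccc([C:7]#[CH:3])c1.C[S:5][OH:1]`

The alkyne carbon C7 carries a benzene ring with a fluorine atom meta to the alkyne, and the terminal carbon C3 carries one hydrogen. In the second molecule, S5 carries a methyl group and O1, and O1 carries H1, the hydrogen that has to move. The reaction as drawn is `Fc1cccc([C:7]#[CH:3])c1.C[S:5][OH:1]>>C[S@:5](/[CH:3]=[CH:7]/c1cccc(F)c1)=[O:1]`. Two bonds form, C7-H1 and C3-S5, and O1-H1 breaks. The triple bond C7-C3 is drawn double in the product, and so is the single bond S5-O1. In that product S5 still carries the methyl group and O1, and C7 still carries the ring.

The step drawn here, read from left to right, is a syn addition of a sulfenic acid to an alkyne over five centres, giving the vinyl sulfoxide.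

How high is the saddle point of this step? A barrier becomes a number only once its terms are named. Here the level is ωB97M-V/def2-TZVP//B3LYP-D3(BJ)/def2-SVP in the gas phase, energies are told in electronic energy and a barrier is measured from the separated molecules, save where something else is named. On those terms the step has a barrier of 14.7 kcal/mol at ωB97M-V/def2-TZVP//B3LYP-D3(BJ)/def2-SVP in the gas phase, in electronic energy, above the separated molecules.

From where is the climb counted? The same saddle point, taken from the other starting point, carries a barrier of 20.8 kcal/mol at ωB97M-V/def2-TZVP//B3LYP-D3(BJ)/def2-SVP in the gas phase, in electronic energy, above the complex of the two partners. How far apart do the two zeros lie at the level of the geometries? Counted from the complex of the two partners the barrier in electronic energy at B3LYP-D3(BJ)/def2-SVP in the gas phase is 9.7 kcal/mol higher than counted from the separated molecules. The depth of the complex is no sharp number here: in a double-zeta basis close partners borrow each other's basis functions, and that lowers both the complex and the transition state by a few kcal/mol against the separated molecules.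

Does the height stay put when the energy method changes? Keep the structures fixed and change only the method applied to them. With the saddle point and the minima on both sides kept as optimised at B3LYP-D3(BJ)/def2-SVP, the barrier in electronic energy above the separated molecules in the gas phase comes to 9.3 kcal/mol at B3LYP-D3(BJ)/def2-SVP, 17.5 kcal/mol at M06-2X/6-311+G(d,p), 7.2 kcal/mol at PBE0-D3(BJ)/def2-TZVP and 14.7 kcal/mol at ωB97M-V/def2-TZVP. How far do two of these results move from the level of the geometries? With B3LYP-D3(BJ)/def2-SVP as the reference, M06-2X/6-311+G(d,p)//B3LYP-D3(BJ)/def2-SVP gives a barrier, counted from the separated molecules, that is 8.2 kcal/mol higher, in electronic energy in the gas phase. With B3LYP-D3(BJ)/def2-SVP as the reference, PBE0-D3(BJ)/def2-TZVP//B3LYP-D3(BJ)/def2-SVP gives a barrier, counted from the separated molecules, that is 2.1 kcal/mol lower, in electronic energy in the gas phase.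

What does a surrounding medium do, the last thing to vary here? For the first solvent, at B3LYP-D3(BJ)/def2-SVP, in electronic energy, a conductor-like polarizable continuum model of acetonitrile in place of the gas phase raises the barrier, counted from the separated molecules, by 2.5 kcal/mol, and at B3LYP-D3(BJ)/def2-SVP, in electronic energy, the SMD (solvation model based on density) continuum model of acetonitrile in place of the gas phase raises the barrier, counted from the separated molecules, by 2.0 kcal/mol. For the second solvent, at B3LYP-D3(BJ)/def2-SVP, in electronic energy, a conductor-like polarizable continuum model of toluene in place of the gas phase raises the barrier, counted from the separated molecules, by 1.5 kcal/mol, and at B3LYP-D3(BJ)/def2-SVP, in electronic energy, the SMD (solvation model based on density) continuum model of toluene in place of the gas phase raises the barrier, counted from the separated molecules, by 1.1 kcal/mol.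

Where does the step lead, once the vinyl sulfoxide stands at the end of the path? The step delivers a -25.1 kcal/mol reaction energy at ωB97M-V/def2-TZVP//B3LYP-D3(BJ)/def2-SVP in the gas phase, in electronic energy, between the minima at the two ends of the path. It also shows a -16.7 kcal/mol reaction energy at B3LYP-D3(BJ)/def2-SVP in the gas phase, in electronic energy, between the minima at the two ends of the path.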